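The acetoxymethyl member is `[CH3:9][OH:5].CC(=O)OC[C:1](C(F)F)=[O:6]>>[CH2:9]=[O:5].CC(=O)OC[C@@H:1](C(F)F)[OH:6]`, and the 2-pyridyl member is `[CH3:9][OH:5].FC(F)[C:1](c1ccccn1)=[O:6]>>[CH2:9]=[O:5].FC(F)[C@@H:1](c1ccccn1)[OH:6]`.

Taken from left to right as drawn, the one reaction is an uncatalysed transfer of two hydrogens from an alcohol to a carbonyl group and so is the other.

Both members share methanol as the alcohol on the left-hand side, and both share a difluoromethyl group on the carbonyl carbon C1. The ketone beside the methanol has C1 double-bonded to O6. The right-hand side of each reaction holds formaldehyde and a secondary alcohol. The bond changes are the same in both members. The right-hand side has two bonds that the left-hand side lacks: H9-C1 and H5-O6. Gone are H9-C9 and O5-H5, the two bonds that held these hydrogens on methanol. C9-O5 rises to a double bond in formaldehyde, and C1-O6 drops to a single bond in the secondary alcohol.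

The one group that is changed stands directly on C1, an atom whose bonds change, and it stands there on both sides of the reaction. In the acetoxymethyl member it is a methylene carbon bonded to C1, with the oxygen of an acetate on that methylene carbon. In the 2-pyridyl member it is a six-membered ring with one nitrogen, joined to C1 through the ring carbon next to that nitrogen.

Either member's reaction energy is a difference between the separate, relaxed molecules of the two sides: right-hand side less left-hand side; lower means further towards the negative; at 1.0 kcal/mol or less apart, two reaction energies are too close to call; structures are not part of the comparison: reactants and products are those optimised at B3LYP-D3(BJ)/def2-SVP for both levels; the four reaction energies are electronic energies, computed for the gas phase.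

For the reaction energy at B3LYP-D3(BJ)/def2-SVP the calculation returns -4.1 kcal/mol for the acetoxymethyl member and -1.5 kcal/mol for the 2-pyridyl member; the difference comes to 2.6 kcal/mol, and the lower value belongs to the acetoxymethyl member.

The acetoxymethyl member's reaction energy at ωB97M-V/def2-TZVP amounts to -1.5 kcal/mol, the 2-pyridyl member's to -1.2 kcal/mol: a difference of 0.3 kcal/mol, too close to call.

The difference, the 2-pyridyl member's reaction energy less the acetoxymethyl member's, is what a formal exchange would cost or give: the 2-pyridyl member's reaction forwards together with the acetoxymethyl member's backwards.

From B3LYP-D3(BJ)/def2-SVP to ωB97M-V/def2-TZVP, +2.6 kcal/mol is the shift of the acetoxymethyl member's reaction energy and +0.3 kcal/mol that of the 2-pyridyl member's; the difference between the two changes by 2.3 kcal/mol, from +2.6 kcal/mol to +0.3 kcal/mol.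

In this class, where 249 pairs of 225 reactions are counted, the median shift of a reaction energy is 0.6 kcal/mol in size, the median change of a difference 0.5 kcal/mol; eight in ten differences change by 1.2 kcal/mol or less; a lower member can be named at B3LYP-D3(BJ)/def2-SVP in 157 pairs: at ωB97M-V/def2-TZVP the same member is lower in 139, the other in none, and the call is too close in 18; that count includes this pair.

In the case of one more pair from this class, the difference at B3LYP-D3(BJ)/def2-SVP is kept as the estimate at ωB97M-V/def2-TZVP, with 1.2 kcal/mol either way covering eight cases out of ten; of the 157 ranked pairs the ranking survives in 139; the 0.5 kcal/mol of a difference compares with 0.6 kcal/mol for a reaction energy on its own: larger, though not double; whether either level is right in itself, these counts do not say.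

This pair's own difference changes by 2.3 kcal/mol between the two settings, outside the rule's 1.2 kcal/mol; the acetoxymethyl member lies lower at B3LYP-D3(BJ)/def2-SVP, while at ωB97M-V/def2-TZVP no lower member can be named.

How often such an estimate holds was counted on some computed cases of the class; for further cases it may hold less often.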